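The ring of atoms in which the bonds change belongs to the saddle point of the step `CC[C:4]#[N+:8][O-:5].Fc1cc(F)cc([C:7]#[N:6])c1>>CC[c:4]1[n:8][o:5][c:7](-c2cc(F)cc(F)c2)[n:6]1`. At that saddle point the reacting atoms form a ring of five atoms: C4, N8 and O5 from `CC[C:4]#[N+:8][O-:5]`, C7 and N6 from `[N:6]#[C:7]c1cc(F)cc(F)c1`. In the first molecule, C4 carries the ethyl group and is triple-bonded to N8, which bears the formal positive charge, while O5 on N8 bears the formal negative charge. In the second, C7 is triple-bonded to N6 and attached to a benzene ring with two fluorine atoms. Two bonds form, C4-N6 and O5-C7. As drawn, from left to right, this step is a 1,3-dipolar cycloaddition of a nitrile oxide to a cyano group.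

The saddle point and the minima on both sides were optimised at B3LYP-D3(BJ)/def2-SVP, and every other level below is a single point on those geometries. How high is the barrier to this ring, and how far does the number differ from level to level? For the energies, the level is B3LYP-D3(BJ)/def2-SVP in the gas phase, the energies are given in electronic energy and a barrier is counted from the separated molecules, unless something else is named.

What does a change of basis set alone do to the barrier? In that case, from B3LYP-D3(BJ)/def2-SVP to B3LYP-D3(BJ)/def2-TZVP//B3LYP-D3(BJ)/def2-SVP the barrier, counted from the separated molecules, rises by 2.8 kcal/mol; both barriers are in electronic energy in the gas phase. The next two levels share one basis set. For the first of them, from B3LYP-D3(BJ)/def2-SVP to B3LYP/6-31G(d)//B3LYP-D3(BJ)/def2-SVP the barrier, counted from the separated molecules, rises by 4.5 kcal/mol; both barriers are in electronic energy in the gas phase. For the second, from B3LYP-D3(BJ)/def2-SVP to M06-2X/6-31G(d)//B3LYP-D3(BJ)/def2-SVP the barrier, counted from the separated molecules, rises by 3.3 kcal/mol; both barriers are in electronic energy in the gas phase. One level remains, which keeps the basis set of the geometry's own level and changes the functional. With that change, from B3LYP-D3(BJ)/def2-SVP to PBE0-D3(BJ)/def2-SVP//B3LYP-D3(BJ)/def2-SVP the barrier, counted from the separated molecules, moves by 0.1 kcal/mol: the two values count as about the same; both barriers are in electronic energy in the gas phase.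

Now the barriers themselves, in the same order of levels. The geometry's own level has an 8.4 kcal/mol barrier at B3LYP-D3(BJ)/def2-SVP in the gas phase, in electronic energy, above the separated molecules. The single point with the changed basis set gives an 11.2 kcal/mol barrier at B3LYP-D3(BJ)/def2-TZVP//B3LYP-D3(BJ)/def2-SVP in the gas phase, in electronic energy, above the separated molecules. The pair sharing one basis set then brings a 12.9 kcal/mol barrier at B3LYP/6-31G(d)//B3LYP-D3(BJ)/def2-SVP in the gas phase, in electronic energy, above the separated molecules. Its second member yields an 11.7 kcal/mol barrier at M06-2X/6-31G(d)//B3LYP-D3(BJ)/def2-SVP in the gas phase, in electronic energy, above the separated molecules. The remaining single point comes to an 8.5 kcal/mol barrier at PBE0-D3(BJ)/def2-SVP//B3LYP-D3(BJ)/def2-SVP in the gas phase, in electronic energy, above the separated molecules.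

What energy separates the two sides of the step at these levels? The geometry's own level has a reaction energy of -59.0 kcal/mol at B3LYP-D3(BJ)/def2-SVP in the gas phase, in electronic energy, between the separate, relaxed molecules of the two sides. The single point with the changed basis set gives a reaction energy of -52.7 kcal/mol at B3LYP-D3(BJ)/def2-TZVP//B3LYP-D3(BJ)/def2-SVP in the gas phase, in electronic energy, between the separate, relaxed molecules of the two sides. The pair sharing one basis set then brings a reaction energy of -55.9 kcal/mol at B3LYP/6-31G(d)//B3LYP-D3(BJ)/def2-SVP in the gas phase, in electronic energy, between the separate, relaxed molecules of the two sides. Its second member yields a reaction energy of -65.5 kcal/mol at M06-2X/6-31G(d)//B3LYP-D3(BJ)/def2-SVP in the gas phase, in electronic energy, between the separate, relaxed molecules of the two sides. The remaining single point comes to a reaction energy of -67.0 kcal/mol at PBE0-D3(BJ)/def2-SVP//B3LYP-D3(BJ)/def2-SVP in the gas phase, in electronic energy, between the separate, relaxed molecules of the two sides.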